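`CC[C:7]([CH:8]=[CH2:6])=[CH2:1].C[C:5](C(=O)C(F)(F)F)=[CH2:9]`

Bonds to make: C6-C9 and C1-C5, in `CC[C:7]([CH:8]=[CH2:6])=[CH2:1].C[C:5](C(=O)C(F)(F)F)=[CH2:9]>>CC[C:7]1=[CH:8][CH2:6][CH2:9][C@@:5](C)(C(=O)C(F)(F)F)[CH2:1]1`. Two bonds form and a ring of six carbons closes. C7-C1, C6-C8 and C9-C5 each drop to a single bond, and C8-C7 rises to a double bond. The ethyl group stays on C7; C5 keeps its methyl and trifluoroacetyl groups and ends up as a carbon with four carbon neighbours. As drawn, from left to right, this step is a Diels-Alder reaction. The transition state is exo, with trifluoroacetyl as the reference group, and s-cis at the carbonyl group on C5; the reacting atoms form a ring of six atoms there.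

Now the thing I keep mixing up. What number do I write down as the barrier of this one saddle point? How does that number move from one kind of energy to the next? And where does the count start?

Convention for these notes: energies are given in electronic energy at ωB97M-V/def2-TZVP//B3LYP-D3(BJ)/def2-SVP in the gas phase and a barrier is counted from the separated molecules, unless something else is named. The calculation gives this step a barrier that comes to 16.8 kcal/mol in electronic energy above the separated molecules at ωB97M-V/def2-TZVP//B3LYP-D3(BJ)/def2-SVP in the gas phase. Next comes a barrier that comes to 18.4 kcal/mol in electronic energy with zero-point energy above the separated molecules at ωB97M-V/def2-TZVP//B3LYP-D3(BJ)/def2-SVP in the gas phase. Then comes a barrier that comes to 17.8 kcal/mol in enthalpy above the separated molecules at ωB97M-V/def2-TZVP//B3LYP-D3(BJ)/def2-SVP in the gas phase. The harmonic free energy is the next entry, with a barrier that comes to 31.5 kcal/mol in free energy (harmonic, 1 atm) above the separated molecules at ωB97M-V/def2-TZVP//B3LYP-D3(BJ)/def2-SVP in the gas phase.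

Low modes after Grimme: each vibration's entropy lies between that of a harmonic oscillator and that of a free rotor, the softer the vibration the closer to the rotor, while zero-point energy and enthalpy stay harmonic. Swapping that treatment in gives a barrier that comes to 32.4 kcal/mol in free energy (low modes after Grimme, 1 atm) above the separated molecules at ωB97M-V/def2-TZVP//B3LYP-D3(BJ)/def2-SVP in the gas phase. Changing the standard state of the harmonic free energy gives a barrier that comes to 29.6 kcal/mol in free energy (harmonic, 1 M) above the separated molecules at ωB97M-V/def2-TZVP//B3LYP-D3(BJ)/def2-SVP in the gas phase; the same change with low modes after Grimme gives a barrier that comes to 30.5 kcal/mol in free energy (low modes after Grimme, 1 M) above the separated molecules at ωB97M-V/def2-TZVP//B3LYP-D3(BJ)/def2-SVP in the gas phase.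

Now the zero. Everything so far starts from the separated molecules. The two partners also form a complex, and counting from it gives a barrier that comes to 18.0 kcal/mol in electronic energy above the complex of the two partners at ωB97M-V/def2-TZVP//B3LYP-D3(BJ)/def2-SVP in the gas phase. For the free energy with low modes after Grimme, the same starting point gives a barrier that comes to 20.8 kcal/mol in free energy (low modes after Grimme, 1 M) above the complex of the two partners at ωB97M-V/def2-TZVP//B3LYP-D3(BJ)/def2-SVP in the gas phase. Counted from the complex of the two partners the barrier in electronic energy at B3LYP-D3(BJ)/def2-SVP in the gas phase is 3.5 kcal/mol higher than counted from the separated molecules. One caution: in a basis of this size each partner borrows the other's basis functions once the two are close, which lowers the complex and the transition state by a few kcal/mol against the separated molecules (basis-set superposition).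

Where does the step lead? The step has a reaction energy that comes to -35.2 kcal/mol in electronic energy between the minima at the two ends of the path at B3LYP-D3(BJ)/def2-SVP in the gas phase. The path shows a reaction energy that comes to -38.5 kcal/mol in electronic energy between the minima at the two ends of the path at ωB97M-V/def2-TZVP//B3LYP-D3(BJ)/def2-SVP in the gas phase.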